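`COC(=O)C[N+:4](=[CH2:1])[O-:9].c1ccc([C:2]#[CH:3])nc1`

The ring to watch has five atoms: C1, N4 and O9 come from one partner, C2 and C3 from the other. Here is the reaction as drawn: `COC(=O)C[N+:4](=[CH2:1])[O-:9].c1ccc([C:2]#[CH:3])nc1>>COC(=O)C[N:4]1[CH2:1][C:2](c2ccccn2)=[CH:3][O:9]1`. As drawn, from left to right, this step is a 1,3-dipolar cycloaddition of a nitrone to an alkyne.

I read the left side atom by atom. N4 carries a formal plus charge, a double bond to the methylene carbon C1, a single bond to O9, which carries the formal minus charge, and a side chain that ends in a methyl ester. The other partner is a terminal alkyne: C3 carries the hydrogen, and C2 carries the pyridine ring, joined at the carbon next to the ring nitrogen.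

On the right side both formal charges are gone. C1 is now bonded to C2 and O9 to C3, and a new ring closes through N4, C1, C2, C3 and O9. So two bonds form, C1-C2 and O9-C3. C1-N4 drops to a single bond. C2-C3, drawn triple on the left, is drawn double on the right, with the pyridine ring still on C2 and the hydrogen still on C3. N4-O9 is drawn single on both sides, and the ester side chain stays on N4.

To read the numbers that come next: what follows is electronic energy at B3LYP-D3(BJ)/def2-SVP in the gas phase, with each barrier counted from the complex of the two partners, wherever nothing else is named. Charges are IAO charges and bond orders are Wiberg bond orders in the IAO basis.

Take the two pairs of atoms that must join, C1 with C2 and O9 with C3: at 3% of the stretch of the path in which the bonds change, the electronic energy at B3LYP-D3(BJ)/def2-SVP in the gas phase is 6.8 kcal/mol above the complex of the two partners, with C1-C2 at 2.74 Å (bond order 0.05), O9-C3 at 2.39 Å (0.09).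

Where on this path does the transition state lie? The transition state lies at 40% of the stretch of the path in which the bonds change.

How high is the climb? The calculation gives a barrier that comes to 14.3 kcal/mol above the complex of the two partners, in electronic energy at B3LYP-D3(BJ)/def2-SVP in the gas phase. Right beside it stands a barrier that comes to 16.9 kcal/mol above the complex of the two partners, in electronic energy at ωB97M-V/def2-TZVP//B3LYP-D3(BJ)/def2-SVP in the gas phase.

How far have the bond changes come at the transition state? Judged by how far the bond changes have come at the transition state, 31% on average (under 40% early, over 60% late), the transition state is early; the per cent of the stretch says where it lies on the way, which is another measure. In this calculation, along the path the bonds change in one stage.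

Now take C1-C2 and O9-C3 once more: at 77% of the stretch of the path in which the bonds change, the electronic energy at B3LYP-D3(BJ)/def2-SVP in the gas phase is 11.0 kcal/mol below the complex of the two partners, with C1-C2 at 1.85 Å (bond order 0.78), O9-C3 at 1.59 Å (0.87). The point at 77% of that stretch is not the path's end: its energy stands 37.0 kcal/mol above the minimum at the product end of the path. The step carries a reaction energy that comes to -48.0 kcal/mol between the minima at the two ends of the path, in electronic energy at B3LYP-D3(BJ)/def2-SVP in the gas phase.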